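The ring to watch sits in the step `O=C1CC[N+:6](=[CH2:9])[N-:1]1.N#CC[N:4]=[CH2:2]>>N#CC[N:4]1[N:1]2C(=O)CC[N:6]2[CH2:9][CH2:2]1`: at the saddle point the reacting atoms form a ring of five, N1, N6, C9, C2 and N4.

Reading the drawing, for later me. On the left, `[CH2:9]=[N+:6]1CCC(=O)[N-:1]1` is a five-membered ring with N1 and N6 as neighbours, a negative charge on N1, a positive charge on N6, a carbonyl group bonded to N1, and C9 as a methylene end doubly bonded to N6. Its partner `[CH2:2]=[N:4]CC#N` has C2 doubly bonded to N4, and N4 carries the cyanomethyl group. On the right, `N#CC[N:4]1[CH2:2][CH2:9][N:6]2CCC(=O)[N:1]12` is drawn without charges, and two five-membered rings share N1-N6. C9-C2 and N1-N4 are the two new bonds. C9-N6 drops to a single bond, and C2-N4 drops to a single bond. This saddle point is exo: the cyanomethyl group on N4 points away from N6, the dipole's middle atom. The step drawn here, read from left to right, is a 1,3-dipolar cycloaddition of an azomethine imine to an imine. This way round is computed here as a rival to the other one; whether partners of these two kinds take it in an experiment is not said here.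

Where the numbers stand: the saddle point and the minima on both sides were optimised at B3LYP-D3(BJ)/def2-SVP, and every other level here is a single point on those geometries. Open questions: how high is the barrier at each level, what reaction energy does each level give, and how far does each barrier lie from the one at the geometry's own level?

Convention for these notes: unless something else is named, an energy here is an electronic energy at B3LYP-D3(BJ)/def2-SVP in the gas phase, and a barrier is counted from the separated molecules.

Barriers, then. For the climb from the two reactants, the calculation gives a barrier of 5.1 kcal/mol in electronic energy above the separated molecules at B3LYP-D3(BJ)/def2-SVP in the gas phase. Next in the order of names comes a barrier of 6.5 kcal/mol in electronic energy above the separated molecules at ωB97X-D/def2-SVP//B3LYP-D3(BJ)/def2-SVP in the gas phase. Last comes a barrier of 12.0 kcal/mol in electronic energy above the separated molecules at ωB97X-D/def2-TZVP//B3LYP-D3(BJ)/def2-SVP in the gas phase.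

Now the product side, the bicyclic structure against the separated reactants. Here the step has a -17.8 kcal/mol reaction energy in electronic energy between the separate, relaxed molecules of the two sides at B3LYP-D3(BJ)/def2-SVP in the gas phase. Next stands a -26.1 kcal/mol reaction energy in electronic energy between the separate, relaxed molecules of the two sides at ωB97X-D/def2-SVP//B3LYP-D3(BJ)/def2-SVP in the gas phase. The third entry is a -17.2 kcal/mol reaction energy in electronic energy between the separate, relaxed molecules of the two sides at ωB97X-D/def2-TZVP//B3LYP-D3(BJ)/def2-SVP in the gas phase.

Back to the barrier for the shifts against the geometry's own level, taken in the same order. Set against B3LYP-D3(BJ)/def2-SVP, ωB97X-D/def2-SVP//B3LYP-D3(BJ)/def2-SVP raises the barrier, counted from the separated molecules, by 1.4 kcal/mol, both in electronic energy in the gas phase. Set against B3LYP-D3(BJ)/def2-SVP, ωB97X-D/def2-TZVP//B3LYP-D3(BJ)/def2-SVP raises the barrier, counted from the separated molecules, by 6.9 kcal/mol, both in electronic energy in the gas phase.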